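The tert-butoxy member is drawn as `CC(C)(C)O/[CH:7]=[CH:4]/[CH2:5][O:1][C:9](C)=[CH2:6]>>CC(C)(C)O[C@@H:7]([CH2:6][C:9](C)=[O:1])[CH:4]=[CH2:5]`, and the acetyl member as `CC(=O)/[CH:7]=[CH:4]/[CH2:5][O:1][C:9](C)=[CH2:6]>>CC(=O)[C@H:7]([CH2:6][C:9](C)=[O:1])[CH:4]=[CH2:5]`. The two reactions shown share their class: either one, taken from left to right as drawn, is a Claisen-type [3,3]-sigmatropic rearrangement of an allyl vinyl or allyl aryl ether, sulfide or amine.

Both reactions involve the same six labelled atoms, which on the left-hand side form one chain: C6, C9, O1, C5, C4, C7. Each left-hand side is an open-chain ether, in which O1 joins C5 to C9, and C9 carries a methyl group and the terminal methylene carbon C6. Each right-hand side is a ketone with a terminal vinyl group: C9 is the carbonyl carbon, O1 is its oxygen, C6 is a methylene carbon between C9 and C7, and C4 and C5 make up the vinyl group on C7. In both reactions the right-hand side has a new bond, C6-C7, and O1-C5 is lost. C9-O1 and C5-C4 are double bonds on the right-hand side and single bonds on the left; C6-C9 and C4-C7 are single bonds on the right-hand side and double bonds on the left. The one group changed is the substituent on C7: a tert-butoxy group, bound through its oxygen, in the tert-butoxy member, and an acetyl group, bound through its carbonyl carbon, in the acetyl member. On each side this group sits directly on C7, one of the atoms whose bonds change.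

Reactants and products keep their gas-phase structures, and the solvent model is applied to these in a single-point calculation; either member's reaction energy is a difference between the reactant and the product, each at its lowest located minimum: right-hand side less left-hand side; lower means more negative or less positive, and a lower member is named only where the two differ by more than 1.0 kcal/mol; the four reaction energies are electronic energies, computed at B3LYP-D3(BJ)/def2-SVP. For the reaction energy in the gas phase the calculation returns -16.5 kcal/mol for the tert-butoxy member and -18.4 kcal/mol for the acetyl member; the acetyl member's reaction energy is the lower of the two, by 1.9 kcal/mol. In a conductor-like polarizable continuum model of toluene the reaction energy of the tert-butoxy member is -17.0 kcal/mol and that of the acetyl member -18.5 kcal/mol, so that the acetyl member lies 1.5 kcal/mol lower. Run the acetyl member's reaction forwards and the tert-butoxy member's backwards, on paper: the energy of that exchange is the acetyl member's reaction energy less the tert-butoxy member's. Putting the conductor-like model of toluene in place of the gas phase shifts the tert-butoxy member's reaction energy by -0.5 kcal/mol and the acetyl member's by -0.1 kcal/mol; the difference between the two changes by 0.4 kcal/mol, from -1.9 kcal/mol to -1.5 kcal/mol. Within the class (1,477 counted pairs from 1,515 reactions), a reaction energy shifts by 0.6 kcal/mol in the median, a difference by 0.3 kcal/mol (sizes only); eight in ten differences change by 0.6 kcal/mol at most; for the 1,083 pairs that can be ranked in the gas phase, the ranking in the conductor-like model of toluene is the same in 1,015, reversed in none and too close to call in 68; this pair is part of that count. For one more pair from the class, take the difference as it stands in the gas phase and use that value in the conductor-like model of toluene: eight pairs out of ten stay within 0.6 kcal/mol; the lower member stays the lower in 1,015 of 1,083 pairs that can be ranked; for a single reaction energy the median shift is 0.6 kcal/mol, two times the difference's 0.3 kcal/mol or more; what is measured is the change of medium, not the error of the continuum model. For this pair the rule is off by 0.4 kcal/mol, a miss within the 0.6 kcal/mol that covers eight pairs in ten; and the acetyl member keeps the lower reaction energy from the gas phase to the conductor-like model of toluene.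

How often such an estimate holds was counted on some computed cases of the class; for further cases it may hold less often.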